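On the board we have `CC1C[O:1][CH2:9]1>>C[C@H]1C[O+:1]=[C-:9]1.[H][H]`. On the left stands a four-membered ring ether, an oxetane, with a methyl group on the ring carbon opposite the oxygen and a methylene group on either side of that oxygen. One of these methylene groups gives up both its hydrogens as dihydrogen: C9-H9a breaks, C9-H9b breaks, H9a-H9b forms. As for the right-hand side, where dihydrogen is drawn apart from the ring, the product end of the path is one complex in which the product molecules lie side by side.

Reactant end of the path, transition state, product end: in that order, the Wiberg orders (IAO basis, at B3LYP-D3(BJ)/def2-SVP) of the bonds that change: H9a-H9b 0.00, 0.35, 0.98; C9-H9a 0.95, 0.51, 0.02; C9-H9b 0.95, 0.60, 0.02; O1-C9 0.96, 1.22, 1.45. Over the bonds that form or break (H9a-H9b, C9-H9a and C9-H9b), and not over those that only change their order, the synchronicity at the transition state comes to 0.92; at 1 all of them would have gone through the same share of their change in bond order. The transition state has a single imaginary frequency of 996i cm-1; of the stretching of the three forming and breaking bonds in that mode H9a-H9b makes up the largest share, 43%.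

In e, and once more in the order reactant end of the path, transition state, product end, the named atoms bear these IAO charges, at B3LYP-D3(BJ)/def2-SVP: O1 -0.42, -0.30, -0.23; C9 -0.03, -0.02, -0.02; H9a 0.12, -0.10, -0.02; H9b 0.11, 0.15, 0.01. H9a is one of the two hydrogens on the methylene carbon C9, and among the named atoms H9a has become more negative by 0.22 e on the way to the transition state, more than any other. O1 is the ring oxygen, bonded to C9 on one side and to the other ring methylene group on the other; in the drawn product it carries the formal positive charge, and the largest shift toward positive charge among the named atoms on the way to the transition state is O1's: 0.12 e. H9a sits at the end of two of the changing bonds, one to C9 and one to H9b. The Wiberg orders of an atom's own changing bonds, summed at the reactant end of the path, then at the transition state, then at the product end: H9a (H9a-H9b and C9-H9a): 0.95, 0.86, 1.00, with a value at the transition state that is neither its lowest nor its highest by as much as 0.10.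

For taking both hydrogens off C9 we get from the calculation a barrier of 90.8 kcal/mol in electronic energy above the minimum at the reactant end of the path at ωB97M-V/def2-TZVP//B3LYP-D3(BJ)/def2-SVP in the gas phase.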